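Which bonds change in this step, `COc1ccc([C:3]#[N+:8][CH2-:6])cc1.O=C[CH:2]=[CH2:1]>>COc1ccc([C:3]2=[N:8][CH2:6][CH2:1][C@@H:2]2C=O)cc1`, and what stands on each side of the arrow?

C3-C2 and C6-C1 are the two bonds to be made, and C2-C1 drops to a single bond.

As drawn, from left to right, this step is a 1,3-dipolar cycloaddition of a nitrile ylide to an alkene.

Take the left side of the arrow. One molecule, `[CH2-:6][N+:8]#[C:3]c1ccc(OC)cc1`, is the ylide: C3 is triply bonded to N8, N8 bears a formal positive charge, and C6, a methylene end attached to N8, bears a formal negative charge. C3 carries no hydrogen, and its other neighbour is a phenyl ring with a methoxy group para to C3. The partner, `[CH2:1]=[CH:2]C=O`, is an aldehyde with a chain of three carbons: C1 is a methylene end, double-bonded to C2, and C2 carries one hydrogen and the formyl group.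

On the right stands one neutral molecule, `COc1ccc([C:3]2=[N:8][CH2:6][CH2:1][C@@H:2]2C=O)cc1`, and it holds a five-membered ring. The ring runs from C3 through N8, C6 and C1 to C2, and the new bond C3-C2 closes it. Between C3 and N8 the drawing now has a double bond, and the formal charges on N8 and C6 are gone. C6 and C1 are both ring methylene groups, and C2 is a stereocentre, drawn as one configuration. As for bonds that are gone, the drawing has none: no atom on the left parts from a neighbour, and the two molecules are joined at two places.

The energies are electronic, in the gas phase; a reaction energy is the difference between the separate, relaxed molecules of the two sides; one set of geometries, optimised at B3LYP-D3(BJ)/def2-SVP, serves both levels. From B3LYP-D3(BJ)/def2-SVP to B3LYP-D3(BJ)/def2-TZVP this step's reaction energy goes from -69.5 kcal/mol to -64.1 kcal/mol; the shift is +5.4 kcal/mol. For this class (262 counted steps), shifts run from +4.1 kcal/mol to +5.8 kcal/mol in eight cases of ten, with a median of +4.9 kcal/mol; this step, one of those counted, lies inside that span. On a further step of the class, the class's rule gives its reaction energy at B3LYP-D3(BJ)/def2-TZVP as the one at B3LYP-D3(BJ)/def2-SVP plus 4.9 kcal/mol, allowing 0.9 kcal/mol (how far the span above reaches from its median); the margin tells how well the one level can stand in for the other in this class, not how accurate either is. This step by the rule: -69.5 kcal/mol plus 4.9 kcal/mol comes to -64.6 kcal/mol; at B3LYP-D3(BJ)/def2-TZVP the calculation gives -64.1 kcal/mol; 0.5 kcal/mol apart, inside the margin. This step's reaction energy is better taken from ωB97M-V/def2-TZVP, which on the same geometries gives -75.5 kcal/mol.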